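How high is the barrier in this step, and how close can someone come who looks only at the structures?

Let us begin with what the forecaster could see, and what not. It could see the structures, the bonds that change, the level, the medium and what was asked. It could see no number of the calculation. The step as drawn is `[CH:8]#[N+:1][NH-:5].C[C:2](C)=[CH:9]C1CC1>>C[C:2]1(C)[NH:5][N:1]=[CH:8][C@@H:9]1C1CC1`. The step drawn here, read from left to right, is a 1,3-dipolar cycloaddition of a nitrile imine to an alkene. Partner A is `[CH:8]#[N+:1][NH-:5]`, which bears N1, N5 and C8, and partner B is `C[C:2](C)=[CH:9]C1CC1`, which bears C2 and C9.

Read the drawing slowly. In partner A, C8 carries a hydrogen and a triple bond to N1, and N1 is joined to N5, which carries a hydrogen and a formal negative charge. In partner B, C2 carries two methyl groups and a double bond to C9, and C9 carries a hydrogen and a cyclopropyl ring. Reading across the arrow, C8-C9 and N5-C2 are the two new bonds, C9-C2 drops to a single bond, C8-N1 drops to a double bond, and a five-membered ring closes through N1, N5, C2, C9 and C8.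

The forecaster reasoned that C8 was the more electrophilic end of partner A and that N5 carried the negative charge. It reasoned that the two methyl groups would help C2 carry positive character, so that C9 would be the nucleophilic end reaching toward C8. It expected the approach of nitrogen to be the harder one at C2, a fully substituted carbon. It expected C8-C9 to be the more advanced bond and N5-C2 to stay long. The forecaster reasoned that a small reactive dipole and a strongly exothermic closure should place the transition state early. Both forming bonds should then still be much longer than their final lengths. The forecaster thought the trisubstituted alkene and the entropy lost on tightening from the complex would raise the free energy cost. It concluded with one figure for the barrier and one for each forming bond.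

Now to the calculation. The path runs in one stage, and the saddle point carries a single imaginary frequency of 387i cm-1. Take the carbon-carbon contact, where the optimised structure has C8-C9 measuring 2.26 Å at the transition state. The forecast of 2.15 Å for C8-C9 is 0.11 Å shorter than the calculated value and counts as a hit. For the nitrogen-carbon contact, the geometry has N5-C2 measuring 2.48 Å. The forecast of 2.50 Å for N5-C2 is 0.02 Å longer than the calculated value and counts as a hit. The ring of the product has C8-C9 measuring 1.52 Å at the product end of the path and N5-C2 measuring 1.49 Å.

Lengths are one measure of progress, and bond orders are another: the bond orders are of Wiberg's kind, in the IAO basis and the charges are IAO charges, at B3LYP-D3(BJ)/def2-SVP. The saddle point has a bond order of 0.27 for C8-C9 at the transition state and a bond order of 0.19 for N5-C2. Among the bonds already present in the partners, the same structure has a bond order of 2.09 for C8-N1, a bond order of 1.59 for C9-C2 and a bond order of 1.47 for N1-N5. C8-C9 has covered 28% of the way to its product bond order, and N5-C2 has covered 20% of the way to its product bond order. The two forming bonds have made 24% of their change in bond order on average. The same structure has a synchronicity of 0.84 at the transition state. As for the position along the path, the blind forecast that the transition state would be early holds: the saddle point is early.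

A look at the frontier orbitals of the two partners comes in here: the gap from the HOMO of partner A to the LUMO of partner B at B3LYP-D3(BJ)/def2-SVP, 7.2 eV, is larger than the gap from the HOMO of partner B to the LUMO of partner A at B3LYP-D3(BJ)/def2-SVP, 5.3 eV.

Now the energies. Unless something else is named, barriers are counted from the complex of the two partners and given in free energy (harmonic, 1 M), in the gas phase, at ωB97M-V/def2-TZVP//B3LYP-D3(BJ)/def2-SVP. The whole step comes with a -53.3 kcal/mol reaction energy at ωB97M-V/def2-TZVP//B3LYP-D3(BJ)/def2-SVP in the gas phase, in free energy (harmonic, 1 M), between the minima at the two ends of the path. The climb comes out as an 18.2 kcal/mol barrier at ωB97M-V/def2-TZVP//B3LYP-D3(BJ)/def2-SVP in the gas phase, in free energy (harmonic, 1 M), above the complex of the two partners. The blind forecast of 17.0 kcal/mol for the barrier in free energy (harmonic, 1 M) above the complex of the two partners at ωB97M-V/def2-TZVP//B3LYP-D3(BJ)/def2-SVP in the gas phase lies 1.2 kcal/mol under the calculated value and counts as a hit.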